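The reaction is written `N#C[C@@H:3]1[C:9](=O)[CH:6]=[C:5]1C1OCCO1>>N#C/[CH:3]=[C:5](/C1OCCO1)[CH:6]=[C:9]=O`: a cyano group and one hydrogen sit on C3, a dioxolane ring sits on C5, joined through the carbon between its two oxygens, and a carbonyl oxygen sits on C9. The step drawn here, read from left to right, is an electrocyclic ring opening of a cyclobutenone to a vinylketene. The reactant `N#C[C@@H:3]1[C:9](=O)[CH:6]=[C:5]1C1OCCO1` has a four-membered carbocycle made up of C3, C9, C6 and C5, with the ketone at C9, the double bond between C5 and C6, one hydrogen on C6, and a stereocentre at C3. The product `N#C/[CH:3]=[C:5](/C1OCCO1)[CH:6]=[C:9]=O` is an open chain that ends in a ketene unit. One bond breaks, C9-C3. C5-C3 rises to a double bond, C6-C5 drops to a single bond, and C9-C6 rises to a double bond. C9 becomes the central carbon of the ketene, bonded to C6 and oxygen alone. The stereocentre at C3 is gone in the product, where C3 is an alkene carbon. Across the new double bond, the product is drawn with the cyano group on the same side as C6 and the dioxolane ring on the opposite side. All barriers rest on electronic energies from B3LYP-D3(BJ)/def2-SVP; a solvent model enters by single points alone, on the geometries optimised in the gas phase; every barrier is taken from the reactant at its lowest located minimum. In the gas phase this step's barrier is 21.7 kcal/mol; in a conductor-like polarizable continuum model of toluene it is 21.3 kcal/mol, and the shift is -0.4 kcal/mol. Across the 919 steps counted in this class, the median shift of the barrier is +0.8 kcal/mol; eight of ten lie between +0.3 kcal/mol and +1.1 kcal/mol; this step belongs to those counted and lies below that span. Where a further step of this class comes in, the class's rule gives that step's barrier in the conductor-like model of toluene as the one in the gas phase plus 0.8 kcal/mol, plus or minus 0.5 kcal/mol, the span's greatest distance from the median; the margin is on the shift alone, not on how true the continuum model is; with 0.5 kcal/mol of margin on 0.8 kcal/mol, eight cases of ten share the sign of the shift, while its size runs from +0.3 kcal/mol to +1.1 kcal/mol. With this step's own numbers the rule reads 21.7 kcal/mol plus 0.8 kcal/mol, or 22.5 kcal/mol; the calculation in the conductor-like model of toluene gives 21.3 kcal/mol, so that 1.2 kcal/mol lies between the two, outside the margin; the barrier in the gas phase, left as it is, lies 0.4 kcal/mol from the value computed in the conductor-like model of toluene: nearer than the rule's estimate.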